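`CC(C)C[CH2:1][CH2:8][Se@@:3](C)=[O:5]`

The bonds to make and break run between the named atoms H1, C1, C8, Se3 and O5: `CC(C)C[CH2:1][CH2:8][Se@@:3](C)=[O:5]>>CC(C)C[CH:1]=[CH2:8].C[Se:3][OH:5]`. The step drawn here, read from left to right, is a selenoxide syn elimination. On the left is one molecule, the selenoxide `CC(C)C[CH2:1][CH2:8][Se@@:3](C)=[O:5]`. Se3 carries a methyl group, O5 as its doubly bonded oxygen, and C8. C8 is a methylene carbon joined to C1. C1 is a methylene carbon too: it holds H1 and a further hydrogen, and it runs through one methylene group to a carbon with two methyl groups. H1 passes from C1 to O5: H1-C1 breaks and H1-O5 forms. C8-Se3 breaks, Se3-O5 drops to a single bond, and C1-C8 rises to a double bond. The right side has two molecules. One is the alkene `[CH2:8]=[CH:1]CC(C)C`, with C8 as its methylene end. The other is `C[Se:3][OH:5]`, where Se3 carries a methyl group and O5, and O5 carries the former H1.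

The geometries come from B3LYP-D3(BJ)/def2-SVP and stay the same at both levels; the comparison is of electronic energies in the gas phase; a reaction energy is the difference between the separate, relaxed molecules of the two sides. From M06-2X/def2-TZVP to ωB97M-V/def2-TZVP this step's reaction energy goes from 0.5 kcal/mol to 1.1 kcal/mol, a shift of +0.6 kcal/mol. Within the class, over 99 counted steps, the shift has its median at +1.0 kcal/mol; +0.6 kcal/mol to +1.4 kcal/mol holds eight of ten; among those counted, this step lies at the lower end of that span. On a further step of the class, add 1.0 kcal/mol to its reaction energy at M06-2X/def2-TZVP to estimate the one at ωB97M-V/def2-TZVP, usually to within 0.4 kcal/mol, that span's farthest reach from its median; what the margin covers is the shift's spread among the counted steps, not the error of either level. On this step: 0.5 kcal/mol plus 1.0 kcal/mol gives 1.5 kcal/mol; the calculation at ωB97M-V/def2-TZVP has 1.1 kcal/mol; the difference, 0.4 kcal/mol, is inside the margin.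

How often such an estimate holds was counted on some computed cases of the class; for further cases it may hold less often.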